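Which groups sit on the reacting atoms can be read off the reaction as drawn: `FC(F)(F)[C:4]#[N+:5][N-:6]c1ccccc1.COC[C:1]#[N:3]>>COC[c:1]1[n:6](-c2ccccc2)[n:5][c:4](C(F)(F)F)[n:3]1`.

As drawn, from left to right, this step is a 1,3-dipolar cycloaddition of a nitrile imine to a cyano group.

What does the first molecule bring? It holds a chain of three atoms, C4, N5 and N6. C4 carries a trifluoromethyl group and is triply bonded to N5, which bears a formal positive charge. N6 bears a formal negative charge and a phenyl group.

What does the second molecule bring? Its cyano group has C1 triply bonded to N3. C1 carries a methoxymethyl group, whose methylene carbon is the atom next to C1. N3 is the end of the molecule and bears no substituent.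

Which bonds are new? Two bonds form. C4-N3 joins one end of the chain to the nitrogen of the cyano group, and N6-C1 joins the other end to the carbon of the cyano group. N5, in the middle of the chain, forms no new bond.

What becomes of the two triple bonds? C4-N5 and N3-C1 are each drawn triple on the left, and on the right each is a bond of the new ring.

What is new in the product? It has a five-membered triazole ring of C1, N3, C4, N5 and N6, and both formal charges are gone. C1 now stands between N3 and N6, and C4 between N3 and N5.

B3LYP-D3(BJ)/def2-SVP for energies, geometries and harmonic frequencies alike, ideal gases at 298.15 K and 1 atm each; in this class two molecules meet at the saddle point, and barriers count from the separated molecules. A free energy of activation holds more than the electronic barrier: the changes in zero-point energy and thermal enthalpy, and the entropy change times minus the temperature. This step has an electronic barrier of 2.2 kcal/mol; in free energy it stands at 15.2 kcal/mol: a correction of +13.0 kcal/mol. By itself the entropy term is +12.7 kcal/mol: two molecules that moved freely are one unit at the saddle point, and that motion is now vibration. 48 of this class's steps give a median correction of +13.2 kcal/mol; their middle four fifths span +12.2 kcal/mol to +14.4 kcal/mol; the step told here lies inside that range. The rule to carry over: electronic barrier plus 13.2 kcal/mol gives the barrier in free energy, within 1.2 kcal/mol for at least four in five counted steps. 2.2 kcal/mol plus 13.2 kcal/mol makes 15.4 kcal/mol; computed: 15.2 kcal/mol; the gap, 0.2 kcal/mol, lies inside the margin.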